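Which bonds have to be made and broken in `Br[C:4]([CH:8]=[CH2:3])=[CH2:2].CC(C)(C)[C:9](c1ccccc1)=[S:1]>>CC(C)(C)[C@@:9]1(c2ccccc2)[CH2:3][CH:8]=[C:4](Br)[CH2:2][S:1]1`: C3-C9, C2-S1, and which others?

The step drawn here, read from left to right, is a hetero-Diels-Alder reaction of a diene with a thiocarbonyl compound.

What is new on the product side? The two new bonds are C3-C9 and C2-S1, and each joins an end of the diene to an atom of the thiocarbonyl group. No bond breaks. C9-S1 drops to a single bond. C3-C8 and C4-C2 each drop to a single bond as well, and C8-C4 rises to a double bond.

What are the two molecules on the left? The diene is an open chain of four carbons, C2, C4, C8 and C3, with double bonds between C2 and C4 and between C8 and C3. Its two ends, C2 and C3, are methylene ends. Bromine sits on C4, an inner carbon of the chain, and C8 carries one hydrogen. In the partner, C9 and S1 share a double bond, and C9 carries a tert-butyl group and a phenyl ring.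

What stands on the right? One molecule, with a ring of six atoms that runs S1, C2, C4, C8, C3, C9 and back to S1. C2 and C3 are methylene groups of that ring, and S1 has two single bonds, to C2 and to C9. C9 has four different neighbours, S1, C3, the tert-butyl group and the phenyl ring, and the product is drawn with one defined configuration at that carbon.

Both levels are run on one set of geometries, from B3LYP-D3(BJ)/def2-SVP; all energies are electronic energies in the gas phase; a reaction energy is the difference between the separate, relaxed molecules of the two sides.

From B3LYP-D3(BJ)/def2-SVP to B3LYP-D3(BJ)/def2-TZVP this step's reaction energy goes from -33.0 kcal/mol to -26.9 kcal/mol: a shift of +6.1 kcal/mol.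

Within the class, over 160 counted steps, shifts run from +4.4 kcal/mol to +6.3 kcal/mol in eight cases of ten, with a median of +5.4 kcal/mol; among those counted, this step lies inside that span.

With a further step of this class in hand, add 5.4 kcal/mol to its reaction energy at B3LYP-D3(BJ)/def2-SVP to estimate the one at B3LYP-D3(BJ)/def2-TZVP; 1.0 kcal/mol is the margin, as far as that span reaches from the median; what the margin covers is the shift's spread among the counted steps, not the error of either level.

Worked on this step, -33.0 kcal/mol plus 5.4 kcal/mol makes -27.6 kcal/mol, where B3LYP-D3(BJ)/def2-TZVP gives -26.9 kcal/mol; the difference, 0.7 kcal/mol, is inside the margin; the rule aside, 6.1 kcal/mol separates the value at B3LYP-D3(BJ)/def2-SVP from the value at B3LYP-D3(BJ)/def2-TZVP. On the same geometries the more reliable ωB97M-V/def2-TZVP gives this step a reaction energy of -35.9 kcal/mol.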